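Which bonds have to be made and broken in `C/[N+:2]([CH2-:1])=[CH:8]/[C:9](C)=O.C[Se][CH:6]=[CH2:7]>>C[Se][C@@H:6]1[CH2:1][N:2](C)[C@@H:8]([C:9](C)=O)[CH2:7]1`, and what does each side of that drawing look like?

The step drawn here, read from left to right, is a 1,3-dipolar cycloaddition of an azomethine ylide to an alkene.

Two bonds form, C8-C7 and C1-C6, and the drawing marks no bond as breaking. The double bond of the alkene, C7-C6, drops to a single bond. Let me take the molecules one at a time. On the left stands the azomethine ylide `C/[N+:2]([CH2-:1])=[CH:8]/[C:9](C)=O`. Its N2 carries a methyl group and a formal positive charge; it is joined by a single bond to C1, a methylene carbon with a formal negative charge, and by a double bond to C8. C8 bears one hydrogen and an acetyl group, attached through its carbonyl carbon C9. Its partner is the alkene `C[Se][CH:6]=[CH2:7]`: C6 carries one hydrogen and the methylseleno group, and C7 is the methylene end. On the right stands one molecule, `C[Se][C@@H:6]1[CH2:1][N:2](C)[C@@H:8]([C:9](C)=O)[CH2:7]1`. The two new bonds close a five-membered ring of N2, C1, C6, C7 and C8. N2 is now a neutral nitrogen with three single bonds, its double bond to C8 having become a single bond. C6 and C8 are stereocentres as drawn.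

All energies are electronic energies in the gas phase; one set of geometries, optimised at B3LYP-D3(BJ)/def2-SVP, serves both levels; a reaction energy is the difference between the separate, relaxed molecules of the two sides. For this step the calculation gives a reaction energy of -49.8 kcal/mol at B3LYP-D3(BJ)/def2-SVP and of -43.6 kcal/mol at B3LYP-D3(BJ)/def2-TZVP: the reaction energy shifts by +6.2 kcal/mol. Within the class, over 449 counted steps, the median shift is +6.7 kcal/mol, with eight of ten between +5.9 kcal/mol and +8.0 kcal/mol; this step, one of those counted, lies inside that span. With a further step of this class in hand, the class's rule gives that step's reaction energy at B3LYP-D3(BJ)/def2-TZVP as the one at B3LYP-D3(BJ)/def2-SVP plus 6.7 kcal/mol, with a margin of 1.3 kcal/mol, as far as that span reaches from the median; what the margin covers is the shift's spread among the counted steps, not the error of either level. On this step: -49.8 kcal/mol plus 6.7 kcal/mol gives -43.1 kcal/mol, against -43.6 kcal/mol at B3LYP-D3(BJ)/def2-TZVP, 0.5 kcal/mol away, inside the margin. B3LYP-D3(BJ)/def2-TZVP puts this step's reaction energy too high: on the same geometries ωB97M-V/def2-TZVP gives -56.3 kcal/mol.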